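`C/[N+:7]([O-:4])=[CH:5]/C1CC1.C1[CH:6]=[CH:9]1`

C5-C6 and O4-C9 are the bonds to be made in `C/[N+:7]([O-:4])=[CH:5]/C1CC1.C1[CH:6]=[CH:9]1>>C[N:7]1[O:4][C@H:9]2C[C@H:6]2[C@H:5]1C1CC1`. As drawn, from left to right, this step is a 1,3-dipolar cycloaddition of a nitrone to an alkene. No bond breaks outright in the drawn change: the two double bonds of the reactants are what give way. C5-N7 drops to a single bond, and C6-C9 drops to a single bond.

The nitrone, `C/[N+:7]([O-:4])=[CH:5]/C1CC1`, has its formal positive charge on N7, which also bears a methyl group and O4, the atom with the formal negative charge. C5, the carbon end of the double bond to N7, carries one hydrogen and a cyclopropyl group. No bond of the methyl group or of the cyclopropyl group is among those that change.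

The alkene, `C1[CH:6]=[CH:9]1`, is cyclopropene: a three-membered ring made of C6, C9 and an unlabelled methylene carbon. C6 and C9 each carry one hydrogen and no substituent, and as drawn the two ends of the double bond are alike. Only the labels tell them apart: C6 is the end that receives C5, and C9 is the end that receives O4.

The transition state is exo, and its reacting atoms form a ring of five atoms.

The product, `C[N:7]1[O:4][C@H:9]2C[C@H:6]2[C@H:5]1C1CC1`, has a new five-membered ring of N7, O4, C9, C6 and C5, which shares C6-C9 with the three-membered ring. Both formal charges are gone, O4 now links N7 to C9, and the drawn structure specifies the configuration at C5, C6 and C9.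

Barriers from the separated molecules, in electronic energy, in the gas phase, on geometries optimised at B3LYP-D3(BJ)/def2-SVP. 3.4 kcal/mol at B3LYP-D3(BJ)/def2-SVP, 8.1 kcal/mol at B3LYP-D3(BJ)/def2-TZVP: this step's barrier moves by +4.7 kcal/mol between the two. Of its class 299 steps are computed alike: for them that move has a median of +5.5 kcal/mol, and eight of ten lie between +4.3 kcal/mol and +6.6 kcal/mol: this step lies inside that span. What to allow for on a next step of this class computed alike: 1.2 kcal/mol around the barrier at B3LYP-D3(BJ)/def2-SVP with the class's median added, as in eight of ten or more of these steps. Held against this step: the sum, 8.9 kcal/mol, lies 0.8 kcal/mol from the barrier at B3LYP-D3(BJ)/def2-TZVP, 8.1 kcal/mol: inside the allowance.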